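In `CC(O)[CH:1](C)C[CH2:6][OH:3]>>CC(O)[C:1]1(C)C[CH2:6]1.[OH2:3]`, C1-C6 forms, O3-H1 forms, C1-H1 breaks and C6-O3 breaks. A class here gathers steps in which the same bonds change; in this step a carbon-carbon bond forms, a hydrogen-oxygen bond forms, a carbon-hydrogen bond breaks and a carbon-oxygen bond breaks; its fellow members are steps that start from one molecule, from two public data sets, recomputed here. Membership goes by the changing bonds and by which of them share an atom, not by what else the molecule bears; the largest member has 10 non-hydrogen atoms.

What is the reactant? It is one open chain of five carbons with a methyl branch and two hydroxyl groups. O3 belongs to the hydroxyl group at the end of the chain, on C6.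

What sits at the two reacting carbons? C1 bears H1, the methyl branch, a carbon carrying the second hydroxyl group and the chain's terminal methyl group, and a methylene carbon. C6 is a methylene carbon with two hydrogens, O3 and that same methylene neighbour, which links it to C1.

What do the reacting atoms make at the saddle point? C1, H1, O3 and C6 form a ring of four atoms there.

What is new in the products? A cyclopropane ring of three carbons now holds C1 and C6, and C1 bears the methyl branch and the hydroxyl-bearing side chain. O3 and H1 now belong to a water molecule.

One level throughout, B3LYP-D3(BJ)/def2-SVP, gas phase, geometries and harmonic frequencies included; in this class one molecule passes through the saddle point; each barrier is taken from the minimum at the reactant end of the path. No vibration is ever at rest; what all of them keep at absolute zero is the zero-point energy, and its change enters the barrier. This step's barrier goes from 95.5 kcal/mol in electronic energy to 88.8 kcal/mol with zero-point energy: by -6.7 kcal/mol. The class is counted over 34 steps: their median correction is -5.5 kcal/mol, and four in five of them fall between -6.7 kcal/mol and -3.9 kcal/mol; the step told here lies at the lower end of that range. A margin of 1.6 kcal/mol around the electronic barrier less 5.5 kcal/mol took in at least four in five of these steps: keep it for a further step. The rule's answer for this step is 90.0 kcal/mol, the calculated barrier 88.8 kcal/mol; they part by 1.2 kcal/mol: inside the margin.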